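Notes to self on this step: `CCC(=O)[C:8]1=[CH:9][C@H:1]([SiH3:6])[CH:4]=[CH:5]1>>CCC(=O)[C:8]1=[CH:5][C@@H:4]([SiH3:6])[CH:1]=[CH:9]1`.

The forecaster's first thought on seeing these structures was that reactant and product should be essentially the same kind of molecule seen in a mirror. Before following that thought, I want the drawing straight. The ring has five carbons: C1, C4, C5, C8 and C9. Si6 sits on C1, the one saturated ring carbon, and C1 has C9 and C4 as its ring neighbours. The propanoyl group sits on C8. The reactant has its double bonds at C8-C9 and C4-C5. Going across the arrow, Si6-C1 breaks and Si6-C4 forms. C1-C9 rises to a double bond and C5-C8 rises to a double bond. C4-C5 drops to a single bond and C8-C9 drops to a single bond. C1 and C4 each stand one carbon away from C8, with C9 on one side and C5 on the other.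

The step drawn here, read from left to right, is a [1,5]-sigmatropic shift of a silyl group around a cyclopentadiene ring.

From the mirror relation the forecaster expected a central transition state. The forecaster pictured the silicon bridging C1 and C4 almost symmetrically. The forecaster expected both silicon-carbon bonds to be stretched from a normal single bond, and it pictured the breaking and the forming bond at essentially equal length.

For the energy, the forecaster thought silicon would make an excellent migrating group. It reasoned that a large, polarizable atom holding its electrons loosely should bond to two adjacent carbons at once with ease. It assumed that the acyl group on C8 would have only a small effect on the barrier. It concluded that these features should ease the shift and guessed a figure for the barrier from them.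

Now to the computed path. The path has a single stage. Its saddle point has a single imaginary frequency of 360i cm-1.

The height of that saddle point is the next question. The level is ωB97M-V/def2-TZVP//B3LYP-D3(BJ)/def2-SVP in the gas phase and the energies are given in electronic energy, unless something else is named; a barrier is counted from the minimum at the reactant end of the path. The calculation gives a barrier of 11.8 kcal/mol in electronic energy above the minimum at the reactant end of the path at ωB97M-V/def2-TZVP//B3LYP-D3(BJ)/def2-SVP in the gas phase. The blind forecast of 16.0 kcal/mol for the barrier in electronic energy above the minimum at the reactant end of the path at ωB97M-V/def2-TZVP//B3LYP-D3(BJ)/def2-SVP in the gas phase was 4.2 kcal/mol too high.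

Then the geometry, bond by bond. For the breaking bond the optimised structures have Si6-C1 measuring 1.93 Å at the reactant end of the path, and next comes Si6-C1 measuring 2.16 Å at the transition state. The forecast of 2.25 Å for Si6-C1 was 0.09 Å too long, which counts as a hit. The forming bond comes next, with Si6-C4 measuring 1.92 Å at the product end of the path paired to Si6-C4 measuring 2.16 Å at the transition state. The forecast of 2.25 Å for Si6-C4 was 0.09 Å too long, which counts as a hit. Side by side, Si6-C4 at the transition state, 2.16 Å, and Si6-C1, 2.16 Å, are about the same.

Electron bookkeeping now. The bond orders are of Wiberg's kind, in the IAO basis and the charges are IAO charges, at B3LYP-D3(BJ)/def2-SVP. On the carbon that Si6 leaves, the computed charges pair C1 with a charge of -0.35 e at the reactant end of the path with C1 with a charge of -0.24 e at the transition state. On the carbon that receives it, the pairing is C4 with a charge of -0.16 e at the reactant end of the path and C4 with a charge of -0.24 e at the transition state.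

Last comes the question of how far the bonds have come. Around the silicon, the computed values are an Si6-C1 bond order of 0.42 and an Si6-C4 bond order of 0.42. One pair of ring bonds stands at a C1-C9 bond order of 1.37 and a C5-C8 bond order of 1.39. The second pair of ring bonds stands at a C4-C5 bond order of 1.36 and a C8-C9 bond order of 1.38. Of the stretching of the two forming and breaking bonds in the imaginary mode, Si6-C4 makes up 50%. On average the two forming and breaking bonds stand at 50% of their change in bond order at the transition state. The blind forecast that the transition state would be central holds: the transition state is central.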